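The ring where the bonds change has five atoms, and the drawn reaction labels them: `CC[N:6]=[N+:3]=[N-:4].c1coc([C:9]#[CH:2])c1>>CC[n:6]1[n:3][n:4][cH:2][c:9]1-c1ccco1`. Three of them come from the azide, N6, N3 and N4 in a row, and two come from the alkyne, C9 and C2. N6 carries the ethyl group, C9 carries the furan ring, and C2 is the alkyne end with its hydrogen. As drawn, from left to right, this step is a 1,3-dipolar cycloaddition of an azide to an alkyne. Two bonds form, N6-C9 and N4-C2, tying both ends of the azide chain to the alkyne carbons. Note for later: in this drawing the ethyl group and the furan ring land on neighbouring ring atoms, N6 and C9.

What I want to pin down here is what "the barrier" of this one saddle point actually is. How high is it? How far does the number move when the same structures get another level? What does a continuum solvent do to it? And where does the step land?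

First, the convention for these notes: energies are given in electronic energy at ωB97M-V/def2-TZVP//B3LYP-D3(BJ)/def2-SVP in the gas phase and a barrier is counted from the separated molecules, unless something else is named. The calculation finds an 18.0 kcal/mol barrier in electronic energy above the separated molecules at ωB97M-V/def2-TZVP//B3LYP-D3(BJ)/def2-SVP in the gas phase. That is one correct number among several for the same saddle point.

Now hold the structures and swap only the level. Keeping the structures of the saddle point and of the minima on both sides as B3LYP-D3(BJ)/def2-SVP gave them, the barrier in electronic energy above the separated molecules in the gas phase is 11.7 kcal/mol at B3LYP-D3(BJ)/def2-SVP, 11.0 kcal/mol at B3LYP-D3(BJ)/6-31G(d), 16.3 kcal/mol at B3LYP-D3(BJ)/def2-TZVP, 17.9 kcal/mol at M06-2X/6-311+G(d,p) and 18.0 kcal/mol at ωB97M-V/def2-TZVP. Each of these can be read against the level that made the geometries, which is my reference for the shifts. Against that reference, from B3LYP-D3(BJ)/def2-SVP to B3LYP-D3(BJ)/6-31G(d)//B3LYP-D3(BJ)/def2-SVP the barrier, counted from the separated molecules, moves by 0.7 kcal/mol: the two values count as about the same; both barriers are in electronic energy in the gas phase. Keeping the same reference, from B3LYP-D3(BJ)/def2-SVP to B3LYP-D3(BJ)/def2-TZVP//B3LYP-D3(BJ)/def2-SVP the barrier, counted from the separated molecules, rises by 4.6 kcal/mol; both barriers are in electronic energy in the gas phase. Still on that reference, from B3LYP-D3(BJ)/def2-SVP to M06-2X/6-311+G(d,p)//B3LYP-D3(BJ)/def2-SVP the barrier, counted from the separated molecules, rises by 6.2 kcal/mol; both barriers are in electronic energy in the gas phase.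

One last set of four shifts to note. For the first solvent, going from the gas phase to a conductor-like polarizable continuum model of acetonitrile at B3LYP-D3(BJ)/def2-SVP, in electronic energy, raises the barrier, counted from the separated molecules, by 2.3 kcal/mol. In its other model, going from the gas phase to the SMD (solvation model based on density) continuum model of acetonitrile at B3LYP-D3(BJ)/def2-SVP, in electronic energy, raises the barrier, counted from the separated molecules, by 1.4 kcal/mol. For the second solvent, going from the gas phase to a conductor-like polarizable continuum model of toluene at B3LYP-D3(BJ)/def2-SVP, in electronic energy, raises the barrier, counted from the separated molecules, by 1.3 kcal/mol. In its other model, going from the gas phase to the SMD (solvation model based on density) continuum model of toluene at B3LYP-D3(BJ)/def2-SVP, in electronic energy, moves the barrier, counted from the separated molecules, by 0.4 kcal/mol: the two values count as about the same.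

Where does the step lead? The ring closes to `CC[n:6]1[n:3][n:4][cH:2][c:9]1-c1ccco1`, with N6, N3, N4, C2 and C9 as its five atoms. Two reaction energies finish these notes, both for the same two ends of the path. The step has a reaction energy of -70.9 kcal/mol in electronic energy between the minima at the two ends of the path at B3LYP-D3(BJ)/def2-SVP in the gas phase. It also has a reaction energy of -72.2 kcal/mol in electronic energy between the minima at the two ends of the path at ωB97M-V/def2-TZVP//B3LYP-D3(BJ)/def2-SVP in the gas phase.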